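Take the step `C=C(C)/[C:9](=[N:8]/[CH:1]=C)[NH:3]C>>C=C(C)[C:9]#[N:8].C=[CH:1][NH:3]C` and read off what sits on the reacting atoms. What does C9 carry? An isopropenyl group, a double bond to N8 and a single bond to N3, so the reactant is an amidine. N3 bears a methyl group and one hydrogen. N8 has C1 as its only other neighbour. C1 carries one hydrogen and a double bond to a methylene end, and this makes up a vinyl group on N8. The steps classed with this one are steps that start from one molecule, taken from a public data set and computed anew; they share one pattern of bonds with it: a carbon-nitrogen bond forms, two carbon-nitrogen bonds break and a carbon-nitrogen double bond becomes a triple bond. Of a structure only the changing bonds, and which of them have an atom in common, decide on membership; 9 non-hydrogen atoms is the largest member's size. Which bonds change in this molecule? On the vinyl side, the new bond N3-C1 forms and C1-N8 breaks. On the amidine carbon, N3-C9 breaks and C9-N8 rises to a triple bond. At the saddle point the reacting atoms N3, C9, N8 and C1 form a ring of four atoms. And what comes out? Two molecules. One is a nitrile, in which C9 has the isopropenyl group as its only single-bonded neighbour and N8 has C9 as its only neighbour. The other is a secondary amine in which N3 now bears the vinyl group. The two barriers told here count from the minimum at the reactant end of the path; in this class one molecule passes through the saddle point; all at B3LYP-D3(BJ)/def2-SVP in the gas phase, the geometries and harmonic frequencies too. At absolute zero the vibrations still hold energy, the zero-point energy; its change up to the saddle point corrects the electronic barrier. For this step the calculation gives 77.1 kcal/mol in electronic energy and 75.6 kcal/mol with zero-point energy: its correction is -1.5 kcal/mol. Over 36 counted steps of the class: a median correction of -2.2 kcal/mol, -2.9 kcal/mol to -1.9 kcal/mol for four in five; this step's correction lies over that range. With 2.2 kcal/mol taken off, the electronic barrier met the barrier with zero-point energy within 0.7 kcal/mol in at least four of five counted steps; the same serves for a further step of the class. The rule's answer for this step is 74.9 kcal/mol, the calculated barrier 75.6 kcal/mol; they part by 0.7 kcal/mol: inside the margin; the margin is the greater distance from the median to an end of the range, so a step past the end nearer the median may still fall inside it.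

How often such an estimate holds was counted on some computed cases of the class; for further cases it may hold less often.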